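`Cl[C:7]([CH:2]=[CH2:5])=[CH2:1].CC[C:8](C)=[S:9]`

C5-C8 and C1-S9 are the two bonds to be made in `Cl[C:7]([CH:2]=[CH2:5])=[CH2:1].CC[C:8](C)=[S:9]>>CC[C@@:8]1(C)[CH2:5][CH:2]=[C:7](Cl)[CH2:1][S:9]1`. The step drawn here, read from left to right, is a hetero-Diels-Alder reaction of a diene with a thiocarbonyl compound. The diene is a chain of four carbons, C1, C7, C2 and C5 in that sequence, with the double bonds C7-C1 and C5-C2 joined through the single bond C2-C7. C1 and C5 are its methylene ends, C7 carries a chlorine atom and C2 carries one hydrogen. The thiocarbonyl compound has the double bond C8-S9, and C8 carries a methyl group and an ethyl group. C7-C1, C5-C2 and C8-S9 each drop to a single bond, and C2-C7 rises to a double bond. New in the product is a six-membered ring of five carbons and one sulfur, closed by C5-C8 and C1-S9. C8 now bears S9, C5, the methyl group and the ethyl group, and it is a stereocentre; S9 bears the two carbons C8 and C1. Both barriers start from the separated molecules; B3LYP-D3(BJ)/def2-SVP, gas phase, is the level of geometries, harmonic frequencies and energies alike; in this class two molecules meet at the saddle point. Zero-point energy is what a molecule's vibrations keep at absolute zero; a barrier takes in its change from starting point to saddle point. For this step the calculation gives 8.1 kcal/mol in electronic energy and 9.6 kcal/mol with zero-point energy: its correction is +1.5 kcal/mol. 148 of this class's steps give a median correction of +1.4 kcal/mol; their middle four fifths span +0.9 kcal/mol to +1.8 kcal/mol; the step told here lies inside that range. The class's lesson for a further step: electronic barrier plus 1.4 kcal/mol for the barrier with zero-point energy; a margin of 0.5 kcal/mol covered at least four in five counted steps. The rule's answer for this step is 9.5 kcal/mol, the calculated barrier 9.6 kcal/mol; they part by 0.1 kcal/mol: inside the margin.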